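How high is the barrier of this azide and alkyne step, and how does that number change with its starting point and level of theory?

The azide `[N-:5]=[N+:1]=[N:8]c1ccc(F)cc1` carries a para-fluorophenyl ring on N8, and N5 is its terminal nitrogen. The alkyne `[CH:4]#[C:2]CC(F)F` has a hydrogen on C4 and a methylene group on C2, and that methylene group carries a difluoromethyl end. The step as drawn is `Fc1ccc([N:8]=[N+:1]=[N-:5])cc1.FC(F)C[C:2]#[CH:4]>>Fc1ccc(-[n:8]2[n:1][n:5][c:2](CC(F)F)[cH:4]2)cc1`. As drawn, from left to right, this step is a 1,3-dipolar cycloaddition of an azide to an alkyne. Two bonds form, N8-C4 and N5-C2. The product `Fc1ccc(-n2cc(CC(F)F)nn2)cc1` holds a five-membered ring of three nitrogens and two carbons.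

The forecaster reasoned that the azide was a modest dipole and the alkyne a poor partner with no conjugating activation. It reasoned that bending the two linear units would cost energy at the transition state. The forecaster thought that the para fluorine would barely change the azide's frontier orbitals. The forecaster judged that the pull of the difluoroethyl chain through its saturated carbon would be small. It expected N8 on C4 to be the electronically less preferred pairing. The forecaster concluded that the substituents would do little to help. For the overall change, the forecaster reasoned that two pi bonds would be traded for two sigma bonds and that an aromatic ring would form. It expected a reaction energy below zero.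

What follows is electronic energy at ωB97M-V/def2-TZVP on geometries from B3LYP-D3(BJ)/def2-SVP in the gas phase, with each barrier counted from the separated molecules, wherever nothing else is named. The calculation gives a 19.7 kcal/mol barrier at ωB97M-V/def2-TZVP//B3LYP-D3(BJ)/def2-SVP in the gas phase, in electronic energy, above the separated molecules. On the barrier, the blind forecast of 26.0 kcal/mol for the barrier in electronic energy above the separated molecules at ωB97M-V/def2-TZVP//B3LYP-D3(BJ)/def2-SVP in the gas phase turned out 6.3 kcal/mol too high.

The second starting point gives a 23.6 kcal/mol barrier at ωB97M-V/def2-TZVP//B3LYP-D3(BJ)/def2-SVP in the gas phase, in electronic energy, above the complex of the two partners. The two zeros can also be compared at the level of the geometries. Counted from the complex of the two partners the barrier in electronic energy at B3LYP-D3(BJ)/def2-SVP in the gas phase is 5.7 kcal/mol higher than counted from the separated molecules. The depth of the complex is no sharp number here: in a double-zeta basis close partners borrow each other's basis functions, and that lowers both the complex and the transition state by a few kcal/mol against the separated molecules.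

Next comes the level of theory, with the structures held fixed. One set of structures, the saddle point and the minima on both sides as optimised at B3LYP-D3(BJ)/def2-SVP, gives a barrier in electronic energy above the separated molecules in the gas phase of 13.7 kcal/mol at B3LYP-D3(BJ)/def2-SVP, 19.6 kcal/mol at M06-2X/6-311+G(d,p), 22.3 kcal/mol at M06-2X/def2-TZVP and 19.7 kcal/mol at ωB97M-V/def2-TZVP. Measured as a shift, with B3LYP-D3(BJ)/def2-SVP as the reference, M06-2X/6-311+G(d,p)//B3LYP-D3(BJ)/def2-SVP gives a barrier, counted from the separated molecules, that is 5.9 kcal/mol higher, in electronic energy in the gas phase. Likewise, with B3LYP-D3(BJ)/def2-SVP as the reference, M06-2X/def2-TZVP//B3LYP-D3(BJ)/def2-SVP gives a barrier, counted from the separated molecules, that is 8.6 kcal/mol higher, in electronic energy in the gas phase.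

The step leads to the product with a -73.7 kcal/mol reaction energy at ωB97M-V/def2-TZVP//B3LYP-D3(BJ)/def2-SVP in the gas phase, in electronic energy, between the separate, relaxed molecules of the two sides. The blind forecast of -58.0 kcal/mol for the reaction energy in electronic energy between the separate, relaxed molecules of the two sides at ωB97M-V/def2-TZVP//B3LYP-D3(BJ)/def2-SVP in the gas phase turned out 15.7 kcal/mol too high. The path has a -69.8 kcal/mol reaction energy at ωB97M-V/def2-TZVP//B3LYP-D3(BJ)/def2-SVP in the gas phase, in electronic energy, between the minima at the two ends of the path. The same path has a -67.8 kcal/mol reaction energy at B3LYP-D3(BJ)/def2-SVP in the gas phase, in electronic energy, between the minima at the two ends of the path.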